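The question is what barrier belongs to the step `C[CH2:9][CH:5]=O.N[NH:2]N>>C[CH3:9].N[N:2](N)[CH:5]=O`, and where this step stands among the steps of its class. As drawn, the aldehyde `C[CH2:9][CH:5]=O`, propanal, has a methylene carbon C9 that bears a methyl group and is bonded to the formyl carbon C5, which bears one hydrogen and a doubly bonded oxygen; its partner `N[NH:2]N`, triazane, is a chain of three nitrogens whose central atom N2 bears two amino groups and the hydrogen H2. In this step, as in every member of its class, a carbon-hydrogen bond forms, a carbon-nitrogen bond forms, a carbon-carbon bond breaks and a hydrogen-nitrogen bond breaks; the members are steps that start from two molecules, all from a public data set and recomputed here. In the steps of one class the same bonds change and the same ones share an atom; the members have at most 10 non-hydrogen atoms. Both molecules are open chains, and neither carries a formal charge as drawn. Four atoms take part, C9 and C5 from propanal, N2 and H2 from triazane. In this one step C9-C5 breaks and N2-H2 breaks, C9-H2 forms and C5-N2 forms. At the saddle point the reacting atoms C9, C5, N2 and H2 form a ring of four atoms. The products are ethane `C[CH3:9]`, in which C9 now bears the former H2 in place of the formyl carbon, and `N[N:2](N)[CH:5]=O`, a formamide in which N2 now bears the formyl group beside its two amino groups. Barriers from the separated molecules, in electronic energy, in the gas phase, on geometries optimised at B3LYP-D3(BJ)/def2-SVP. 50.3 kcal/mol at B3LYP-D3(BJ)/def2-SVP, 58.7 kcal/mol at ωB97M-V/def2-TZVP: this step's barrier moves by +8.4 kcal/mol between the two. The class's own record, 90 steps computed alike: a median move of +7.3 kcal/mol, eight of ten from +3.6 kcal/mol to +8.7 kcal/mol: this step lies inside that span. For a next step computed alike expect the barrier at ωB97M-V/def2-TZVP within 3.7 kcal/mol of its barrier at B3LYP-D3(BJ)/def2-SVP plus the class's median: eight of ten or more of the counted steps lay inside. Left as it stands, this step's 50.3 kcal/mol at B3LYP-D3(BJ)/def2-SVP lies 8.4 kcal/mol from its barrier at ωB97M-V/def2-TZVP; once the median is added the distance is 1.1 kcal/mol (the sum: 57.6 kcal/mol): within the allowance. This step belongs to the 90 steps counted.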